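How high is the top of this step, and where between the two ends of the path does it lie?

The step as drawn: `FC(F)C[C:4]#[CH:9].C[S:6][OH:8]>>C[S@@:6]([C:4](CC(F)F)=[CH2:9])=[O:8]`. As drawn, from left to right, this step is a syn addition of a sulfenic acid to an alkyne over five centres, giving the vinyl sulfoxide. Here partner A is `[CH:9]#[C:4]CC(F)F`, which bears C4 and C9, and partner B is `C[S:6][OH:8]`, which bears S6, H8 and O8.

Reading the drawing: C9 is the terminal alkyne carbon and carries its own hydrogen. C4 is the inner alkyne carbon and carries the methylene that leads to the difluoromethyl group. S6 carries a methyl group and O8, and O8 carries H8. Two bonds form, C9-H8 and C4-S6, and one breaks, O8-H8. C9-C4 is drawn triple on the left and double on the right, and the sulfur is attached to O8 on both sides, by a bond drawn single on the left and double on the right.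

Open questions: does anything sit between the two ends of the path? What do the two bonds of H8 do relative to each other? Which partner gives electrons?

On the path itself, the path has a single stage, and the saddle point has a single imaginary frequency of 763i cm-1. The optimised structure there has C9-H8 at 1.47 Å and C4-S6 at 2.36 Å and O8-H8 at 1.15 Å at the transition state. For comparison, the ends of the path have an O8-H8 distance of 0.97 Å at the reactant end of the path, a C9-H8 distance of 1.10 Å at the product end of the path and a C4-S6 distance of 1.83 Å.

Now for progress. The bond orders are of Wiberg's kind, in the IAO basis and the charges are IAO charges, at B3LYP-D3(BJ)/def2-SVP. Measured that way, C9-H8 has made 36% of its change in bond order at the transition state, O8-H8 has made 37% of its change in bond order and C4-S6 has made 46% of its change in bond order. For the two bonds of H8, along the path O8-H8 and C9-H8 change together, and O8-H8 and C9-H8 are about equally far along at the transition state. What moves in the saddle-point motion? Of the stretching of the three forming and breaking bonds in the imaginary mode, C9-H8 makes up 56%, and of the stretching of the three forming and breaking bonds in the imaginary mode, O8-H8 makes up 42%.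

Where does that place the saddle point? On average the three forming and breaking bonds stand at 40% of their change in bond order at the transition state, and this is an early transition state.

On the electrons, partner B has given up 0.18 e of charge at the transition state, and partner A has taken up 0.18 e of charge at the transition state. Beside that stand the frontier orbitals: the gap from the HOMO of partner A to the LUMO of partner B at B3LYP-D3(BJ)/def2-SVP, 7.7 eV, is larger than the gap from the HOMO of partner B to the LUMO of partner A at B3LYP-D3(BJ)/def2-SVP, 6.8 eV.

Now the height. Unless something else is named, an energy here is an electronic energy at ωB97M-V/def2-TZVP on geometries from B3LYP-D3(BJ)/def2-SVP in the gas phase and a barrier is counted from the complex of the two partners. To get across, the two partners have to pass a 19.1 kcal/mol barrier in electronic energy above the complex of the two partners at ωB97M-V/def2-TZVP//B3LYP-D3(BJ)/def2-SVP in the gas phase. The step closes with a reaction energy that comes to -24.5 kcal/mol in electronic energy between the minima at the two ends of the path at ωB97M-V/def2-TZVP//B3LYP-D3(BJ)/def2-SVP in the gas phase.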